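Question: a four-membered ring ketone opens to a ketene, and the new carbon-carbon double bond can come out with either of two geometries; what does the calculation give for the two paths, and how do their transition states compare?

Answer. Both paths begin from the same ring, drawn for the Z-alkene path as `CC(C)(C)O[C:5]1=[CH:6][C:3](=O)[C@H:7]1C` and for the E-alkene path as `CC(C)(C)O[C:5]1=[CH:6][C:3](=O)[C@@H:7]1C`. The two drawings differ in the configuration at C7 alone: they are mirror images, and either enantiomer can take either path. Reading the labels around the ring gives four carbons in the order C3, C6, C5, C7. C3 carries the carbonyl oxygen, C6 carries one hydrogen, C5 carries the tert-butoxy group, and C7 carries one hydrogen and the methyl group. C5 and C6 share the double bond of the ring.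

The two reactions as drawn are `CC(C)(C)O[C:5]1=[CH:6][C:3](=O)[C@H:7]1C>>CC(C)(C)O/[C:5](=[CH:7]\C)[CH:6]=[C:3]=O` and `CC(C)(C)O[C:5]1=[CH:6][C:3](=O)[C@@H:7]1C>>CC(C)(C)O/[C:5](=[CH:7]/C)[CH:6]=[C:3]=O`. The bonds that change are the same on both paths. By bond order is meant the Wiberg bond order in the IAO basis, by charge the IAO charge, at B3LYP-D3(BJ)/def2-SVP. In the drawing, C3-C7 breaks and no new bond forms between atoms that were apart. C3-C6 rises to a double bond, C5-C7 rises to a double bond, and C6-C5 drops to a single bond. The ring is gone in the product: an open chain remains, with C3 as the central carbon of the ketene, joined by double bonds to its oxygen and to C6. The paths part at the geometry of the new C5-C7 double bond, and they go by the names of their products, the Z-alkene path and the E-alkene path.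

Three questions are open. What is the energy of each product relative to its reactant? How high is the transition state on each path? What tells the two transition states apart?

The two ends of each path come into view here, and with them the convention for all energies: energies are given in electronic energy at ωB97M-V/def2-TZVP//B3LYP-D3(BJ)/def2-SVP in the gas phase, unless something else is named, and a barrier is counted from the reactant at its lowest located minimum. The Z-alkene path has a reaction energy of 7.9 kcal/mol in electronic energy between the reactant and the product, each at its lowest located minimum at ωB97M-V/def2-TZVP//B3LYP-D3(BJ)/def2-SVP in the gas phase on the Z-alkene path. The E-alkene path has a reaction energy of 8.9 kcal/mol in electronic energy between the reactant and the product, each at its lowest located minimum at ωB97M-V/def2-TZVP//B3LYP-D3(BJ)/def2-SVP in the gas phase on the E-alkene path.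

Now the saddle points, where the ring bond is partly broken on each path. In the calculation, from the E-alkene path to the Z-alkene path the barrier in electronic energy above the reactant at its lowest located minimum at ωB97M-V/def2-TZVP//B3LYP-D3(BJ)/def2-SVP in the gas phase goes down by 3.4 kcal/mol, from 31.8 kcal/mol to 28.4 kcal/mol. The verdict on the two barriers is plain: the Z-alkene path is favoured over the E-alkene path, of the paths computed.

What tells the two saddle points apart? The natural place to look is the bond that breaks, with the two carbons at its ends. For these, the two paths are about the same in the C3-C7 distance, the charge on C3 and the charge on C7, all at the transition state. The next question concerns the position of each saddle point along its own path: how far toward the ketene does each stand? Here the Z-alkene transition state is central, and the E-alkene transition state is late.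

Finally, how do the barriers look with the method that supplied the geometries? With that method, the barrier in electronic energy above the reactant at its lowest located minimum at B3LYP-D3(BJ)/def2-SVP in the gas phase on the E-alkene path, 28.3 kcal/mol, is higher than that on the Z-alkene path, 24.5 kcal/mol.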